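`C=[C:7](C)[NH:9][CH:3](C)[N:8](C)N`

Question: N8-C7 has to be made and N9-C7 and C3-N8 have to be broken in `C=[C:7](C)[NH:9][CH:3](C)[N:8](C)N>>[H]/[N:9]=[CH:3]/C.C=[C:7](C)[N:8](C)N`; what is this step, and how far is its barrier corrected? This step is classed by the bonds that change in it: a carbon-nitrogen bond forms, two carbon-nitrogen bonds break and a carbon-nitrogen single bond becomes a double bond; the other members are steps that start from one molecule, taken from a public data set and computed anew, that share this pattern. Of a structure only the changing bonds, and which of them have an atom in common, decide on membership; 10 non-hydrogen atoms is the largest member's size. The reactant is one open-chain molecule without formal charges, and C3 holds two nitrogen atoms, N9 and N8, beside a hydrogen and a methyl group. N9 bears one hydrogen, and its other neighbour is C7. C7 is an alkene carbon, with a methylene end through its double bond and a methyl group as its third neighbour. N8 has no hydrogen: it bears a methyl group and an amino group, and with that amino group it forms a hydrazine unit. In the step C7 exchanges N9 for N8 as its nitrogen neighbour, and C3 gives up N8 as C3-N9 rises to a double bond. At the saddle point the reacting atoms C3, N8, C7 and N9 form a ring of four atoms. Two molecules leave the step: an imine, whose new double bond joins C3 and N9, with N9 bearing its hydrogen alone; and a hydrazine whose N8 now bears C7 in place of C3, and with it the alkene unit. The two barriers told here count from the minimum at the reactant end of the path; in this class one molecule passes through the saddle point; all at B3LYP-D3(BJ)/def2-SVP, geometries and harmonic frequencies too, as an ideal gas at 298.15 K and 1 atm. The Gibbs free energy of activation is the electronic barrier plus the changes in zero-point energy and thermal enthalpy, plus the entropy term, which is minus the temperature times the change in entropy. This step's barrier goes from 73.5 kcal/mol in electronic energy to 71.7 kcal/mol in free energy: by -1.8 kcal/mol. In the 156 steps counted for this class the median correction is -1.9 kcal/mol, four in five from -3.6 kcal/mol to -0.6 kcal/mol; this step's correction lies inside that range. Taking 1.9 kcal/mol off the electronic barrier of each of these steps gave the one in free energy to within 1.7 kcal/mol in at least four cases in five: the margin to keep. What the median correction gives here, 71.6 kcal/mol, misses the computed 71.7 kcal/mol by 0.1 kcal/mol: inside the margin.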